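`[Rh+2:5]<-1<-2<-3<-4([O:2]C(=[O:3])C)(<-[c]5(C)[c]4([c]1(C)[c-]3(C)[c]52C)C)<-[n:6]1c(cc(cc1-c1[cH:1]c(c(O)cc1)C)-c1ccccc1)N1CCCC1`

Next to the metal lies a pyridine ring, held through N6. One carbon beside N6 carries a pyrrolidine ring through its nitrogen, and the other carbon beside N6 carries an aryl ring that holds C1 with its H1. A phenyl ring sits on the pyridine opposite N6. The aryl ring also bears a methyl group on the carbon next to C1, and a hydroxyl group on the carbon after that. The step runs as follows: `[Rh+2:5]<-1<-2<-3<-4([O:2]C(=[O:3])C)(<-[c]5(C)[c]4([c]1(C)[c-]3(C)[c]52C)C)<-[n:6]1c(cc(cc1-c1[cH:1]c(c(O)cc1)C)-c1ccccc1)N1CCCC1>>[Rh+2:5]<-1<-2<-3<-4<-5([c:1]6c(ccc(O)c6C)-c6cc(cc([n:6]56)N5CCCC5)-c5ccccc5)(<-[O:2]=C([OH:3])C)<-[c]5([c]1(C)[c-]2([c]3(C)[c]54C)C)C`. In the starting complex Rh5 holds pentamethylcyclopentadienyl and acetate. A neural network potential named OrbMol v2 produced both geometries and energies. The acetate holds the metal through O2, with O3 at its other end, and the ring of carbons holds the metal side-on throughout. At the start C1 is within reach of Rh5, a contact that is not drawn. The change drawn is a metalation of an aromatic carbon by rhodium, with the proton passed to a bound carboxylate. In the drawing Rh5-C1 and H1-O3 form while C1-H1 breaks. In the end drawing, the aryl ring and the pyridine ring share a new ring with the metal, closed through Rh5-C1 and Rh5-N6, and the acetate has become acetic acid, still on Rh5 through O2.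

The drawing gives connections, and it leaves the geometry along the path open. How far does C1 travel to reach the metal? Rh5-C1 is 2.54 Å in the reactant form, 2.19 Å in the transition structure and 2.04 Å in the product form. What happens to H1 as it leaves C1 for O3? C1-H1 passes from 1.09 Å in the reactant form to 1.32 Å at the saddle point, and H1-O3 moves from 1.32 Å at the saddle point to 0.98 Å in the product form. Along what line does H1 pass between its partners? At the transition state the angle C1-H1-O3 comes to 166°. What angles does the metal hold around C1 as the new bond forms? At the transition state the angle O2-Rh5-C1 comes to 94°, and at the transition state the angle N6-Rh5-C1 is 77°, in the product form 79°. Do the other contacts on Rh5 stay in place during the transfer? Rh5-N6 reads 2.18 Å at the transition state, against 2.19 Å in the reactant form and 2.16 Å in the product form, and Rh5-O2 stands at 2.13 Å in the transition structure, against 2.08 Å in the reactant form and 2.18 Å in the product form.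

What does the passage cost in energy, and where does it end? OrbMol v2 imitates ωB97M-V/def2-TZVPD, and a small network trained at that level on similar steps corrected the electronic energies. Zero-point energy is left out of the electronic energies, while a hydrogen moves in this step. The start is the form with one carboxylate arm free, and the cost of reaching it from the chelate is not counted. Numbers mean gas-phase electronic energy, counted from the starting minimum. The path makes a climb of 7.9 kcal/mol to the saddle point. The path was followed from one initial conformer. The step ends 8.4 kcal/mol below its start, and the product form faces a return barrier of 16.3 kcal/mol. The whole is a cation with one charge, treated without a counterion. This is one step of the cycle, from a complex taken as already formed.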